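`C[N+:9](=[CH2:1])[N-:6]C(=O)C(F)(F)F.C[C:2]#[C:3]Br`

I have two bonds to make, C1-C2 and N6-C3, and the step as drawn is `C[N+:9](=[CH2:1])[N-:6]C(=O)C(F)(F)F.C[C:2]#[C:3]Br>>C[N:9]1[CH2:1][C:2](C)=[C:3](Br)[N:6]1C(=O)C(F)(F)F`. No atom leaves. On the left, C1 is a methylene end doubly bonded to N9. N9 carries a methyl group and the formal plus charge. N6 carries the formal minus charge and the trifluoroacetyl group. In the other molecule, C2 bears a methyl group and C3 bears bromine. C1 bonds to C2, and N6 bonds to C3. N9 and N6 stay joined, so a five-membered ring closes through N9, C1, C2, C3 and N6. C1-N9 drops to a single bond. C2-C3 is drawn triple on the left and double on the right. The product has no formal charges left on N9 and N6.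

The step drawn here, read from left to right, is a 1,3-dipolar cycloaddition of an azomethine imine to an alkyne.

I take the saddle point and the minima on both sides as optimised at B3LYP-D3(BJ)/def2-SVP. Every other level I meet here is a single point on those structures. Three questions stand open. How high is the barrier to making C1-C2 and N6-C3? What is the reaction energy? How far do these numbers differ from level to level?

The setting, unless another is named: electronic energy, B3LYP-D3(BJ)/def2-SVP, the gas phase, with a barrier measured from the separated molecules. I start at the level of the geometry. The climb to the saddle point comes out as a 9.6 kcal/mol barrier at B3LYP-D3(BJ)/def2-SVP in the gas phase, in electronic energy, above the separated molecules. The whole step carries a -55.7 kcal/mol reaction energy at B3LYP-D3(BJ)/def2-SVP in the gas phase, in electronic energy, between the separate, relaxed molecules of the two sides.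

Now I keep the functional and change the basis set. This single point yields a 12.9 kcal/mol barrier at B3LYP-D3(BJ)/def2-TZVP//B3LYP-D3(BJ)/def2-SVP in the gas phase, in electronic energy, above the separated molecules. For the whole step I get a -47.6 kcal/mol reaction energy at B3LYP-D3(BJ)/def2-TZVP//B3LYP-D3(BJ)/def2-SVP in the gas phase, in electronic energy, between the separate, relaxed molecules of the two sides. With B3LYP-D3(BJ)/def2-SVP as the reference, B3LYP-D3(BJ)/def2-TZVP//B3LYP-D3(BJ)/def2-SVP gives a barrier, counted from the separated molecules, that is 3.3 kcal/mol higher, in electronic energy in the gas phase.

I hold on to that basis set and change the functional. My second single point has a 14.7 kcal/mol barrier at ωB97M-V/def2-TZVP//B3LYP-D3(BJ)/def2-SVP in the gas phase, in electronic energy, above the separated molecules. Its figure for the whole step is a -54.4 kcal/mol reaction energy at ωB97M-V/def2-TZVP//B3LYP-D3(BJ)/def2-SVP in the gas phase, in electronic energy, between the separate, relaxed molecules of the two sides. With B3LYP-D3(BJ)/def2-SVP as the reference, ωB97M-V/def2-TZVP//B3LYP-D3(BJ)/def2-SVP gives a barrier, counted from the separated molecules, that is 5.1 kcal/mol higher, in electronic energy in the gas phase.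

Another functional on that same basis set is my third single point. Here I read a 16.7 kcal/mol barrier at ωB97X-D/def2-TZVP//B3LYP-D3(BJ)/def2-SVP in the gas phase, in electronic energy, above the separated molecules. The whole step stands at a -52.4 kcal/mol reaction energy at ωB97X-D/def2-TZVP//B3LYP-D3(BJ)/def2-SVP in the gas phase, in electronic energy, between the separate, relaxed molecules of the two sides. With B3LYP-D3(BJ)/def2-SVP as the reference, ωB97X-D/def2-TZVP//B3LYP-D3(BJ)/def2-SVP gives a barrier, counted from the separated molecules, that is 7.1 kcal/mol higher, in electronic energy in the gas phase.

One level remains, and it changes both the functional and the basis set. I find a 12.4 kcal/mol barrier at M06-2X/6-31G(d)//B3LYP-D3(BJ)/def2-SVP in the gas phase, in electronic energy, above the separated molecules. The step as a whole comes to a -58.3 kcal/mol reaction energy at M06-2X/6-31G(d)//B3LYP-D3(BJ)/def2-SVP in the gas phase, in electronic energy, between the separate, relaxed molecules of the two sides. With B3LYP-D3(BJ)/def2-SVP as the reference, M06-2X/6-31G(d)//B3LYP-D3(BJ)/def2-SVP gives a barrier, counted from the separated molecules, that is 2.8 kcal/mol higher, in electronic energy in the gas phase.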